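Take the step `C[C@@H]1[C@@H]2C[O:6][C@@H:5]2[CH2:1]1>>CC([C@@H]1C[O+:6]=[C-:5]1)[CH3:1]` and start with what sits on and next to its reacting atoms. The steps of its class are taken from two public data sets and computed anew: those in which the same pattern of bonds between the same elements forms, breaks and changes in order.

The reactant `C[C@H]1[CH2:1][C@H:5]2[O:6]C[C@@H]12` is a bicyclic ether. It has two four-membered rings, one made of an oxygen and three carbons and the other all carbon, and they share one carbon-carbon bond. O6 is the ring oxygen, bonded on one side to a ring methylene and on the other to C5. C5 is a bridgehead carbon: it bears H5, O6, C1 and the second bridgehead carbon. C1 is a methylene of the all-carbon ring, bonded to C5 and to a ring carbon that carries a methyl group and one hydrogen. That ring carbon is joined to the second bridgehead, which bears one hydrogen and the methylene next to O6.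

H5 passes from C5 to C1: the C5-H5 bond breaks and the C1-H5 bond forms. The C1-C5 bond breaks in the same step, and C5-O6 rises to a double bond. At the saddle point, three of the four named atoms form a ring, and a bond that changes lies outside it.

In the product `CC([CH3:1])[C@H]1[C-:5]=[O+:6]C1` the all-carbon ring is open and the oxygen ring remains. C1 is now a methyl group, and with the old methyl group it forms an isopropyl group on that ring. C5 bears no hydrogen and a formal negative charge, and O6, across the new double bond, a formal positive charge.

On geometries from B3LYP-D3(BJ)/def2-SVP throughout: electronic energies in the gas phase, with barriers from the minimum at the reactant end of the path. 72.1 kcal/mol at M06-2X/def2-TZVP, 71.6 kcal/mol at ωB97M-V/def2-TZVP: this step's barrier moves by -0.5 kcal/mol between the two. The 223 steps of its class computed alike show -0.8 kcal/mol in the median for that change, eight of ten between -2.2 kcal/mol and -0.2 kcal/mol: this step lies inside that span. What to allow for on a next step of this class computed alike: 1.4 kcal/mol around the barrier at M06-2X/def2-TZVP with the class's median added, as in eight of ten or more of these steps. For this step the sum is 71.3 kcal/mol and the barrier at ωB97M-V/def2-TZVP 71.6 kcal/mol: 0.3 kcal/mol apart, within the allowance; taken as it is, the barrier at M06-2X/def2-TZVP misses that at ωB97M-V/def2-TZVP by 0.5 kcal/mol; this step is one of the 223 steps counted.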